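In `C/[C:6]([C:9](=[OH+])[CH:3]=[CH2:7])=[CH:1]\C>>C[C:6]1=[C:9](O)[CH+:3][CH2:7][C@H:1]1C` the one bond to be made is C7-C1, and the three bonds to be reduced are C7-C3, C6-C1 and the carbon-oxygen bond at C9, each from double to single. As drawn, from left to right, this step is a Nazarov cyclisation.

The reactant, `[CH2:7]=[CH:3][C:9](=[OH+])/[C:6](C)=[CH:1]/C`, is an open-chain cation: a ketone protonated on its oxygen. C9 is the carbonyl carbon, and the oxygen on it bears one hydrogen and the formal positive charge. A carbon-carbon double bond stands on either side of C9. On one side, C3 bears one hydrogen and is doubly bonded to C7, a terminal methylene end with two hydrogens and no other substituent. On the other side, C6 bears a methyl group and is doubly bonded to C1, which bears one hydrogen and a second methyl group. As drawn, these two methyl groups stand on the same side of the double bond between C6 and C1. The chain of reacting atoms runs C7, C3, C9, C6, C1, and the bond to be made joins its two ends.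

The product, `C[C:6]1=[C:9](O)[CH+:3][CH2:7][C@H:1]1C`, holds a five-membered carbocycle closed by the new C7-C1 bond. C1 is now a stereocentre bearing a hydrogen and its methyl group, and C7 is a ring methylene. A double bond joins C6 and C9, the oxygen on C9 is a hydroxy group, and the formal positive charge stands on C3, which carries its one hydrogen.

Electronic energies in the gas phase, barriers from the reactant at its lowest located minimum; both levels on geometries from B3LYP-D3(BJ)/def2-SVP. This step's barrier reads 16.9 kcal/mol at M06-2X/def2-TZVP and 16.2 kcal/mol at ωB97M-V/def2-TZVP, a move by -0.7 kcal/mol. Eight of ten of the 73 steps of its class computed alike show a move between -1.6 kcal/mol and -0.3 kcal/mol, with a median of -0.7 kcal/mol: this step lies inside that span. A next step of this class computed alike: its barrier at M06-2X/def2-TZVP plus the class's median, give or take 0.9 kcal/mol, is what to expect at ωB97M-V/def2-TZVP: it held in eight of ten or more of these steps. On this step itself 16.9 kcal/mol with the median added gives 16.2 kcal/mol, 0.0 kcal/mol from the 16.2 kcal/mol at ωB97M-V/def2-TZVP: within that allowance; with nothing added the two barriers lie 0.7 kcal/mol apart; this step is itself among the 73 steps counted.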